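Look at what surrounds the reacting atoms in `c1(ccc(cc1)-c1c(C(NCC)=O)noc1-c1cc(C(C)(C)C)c(OC[CH:5]=[CH2:8])[c:3]c1O)CN1CCCCC1>>c1cc(ccc1-c1c(noc1-c1cc(C(C)(C)C)c2[c:3]([CH2:8][CH:5]CO2)c1O)C(NCC)=O)CN1CCCCC1`. C3 is a carbon of the benzene ring; it bears no hydrogen and carries the unpaired electron. One ring neighbour of C3 holds the hydroxyl group, and the other holds the allyloxy oxygen. That oxygen is joined through a methylene group to C5, and C5 is double-bonded to the terminal carbon C8. A tert-butyl group stands on the ring next to the carbon with the allyloxy oxygen.

What has to change? C8-C3 forms, and C8-C5 falls to a single bond. In the product the new ring holds six atoms: two from the benzene ring, the oxygen and the three allyl carbons. The unpaired electron now sits on C5. The step is an attack of an aryl radical on an allyl group that closes a six-membered ring.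

How far apart are the two joining carbons at the transition state? There you find a C8-C3 separation of 2.33 Å in the transition structure. And what about the double bond? In the reactant you have C8-C5 at 1.32 Å at the path's start, and the transition state shows C8-C5 measuring 1.34 Å at the saddle. What does the product look like? It has C8-C3 at 1.51 Å at the product end of the path, beside a C8-C5 separation of 1.48 Å at the product end of the path.

How high does the barrier lie, and where does the step finish? For the energies, numbers mean gas-phase free energy (1 atm, 298 K, low modes after Grimme), counted from the starting minimum. A neural network potential named OrbMol v2 produced both energies and geometries. The step has a barrier of 7.0 kcal/mol. It comes with a reaction energy of -39.2 kcal/mol, between the minima at either end. The path was traced from a single initial conformer. The potential stands in for ωB97M-V with def2-TZVPD.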